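`COC(=O)[C:3]1=[C:4](Cl)[N:6](C)[C:8](=[O:9])[C:7]1=[O:2]>>COC(=O)[C:3](/[C:4](Cl)=[N:6]/C)=[C:7]=[O:2].[C-:8]#[O+:9]`

`COC(=O)[C:3]1=[C:4](OC)[N:6](C)[C:8](=[O:9])[C:7]1=[O:2]>>COC(=O)[C:3](/[C:4](OC)=[N:6]/C)=[C:7]=[O:2].[C-:8]#[O+:9]`

Taken from left to right as drawn, the one reaction is a loss of carbon monoxide from a pyrrole-2,3-dione to an imidoylketene and so is the other.

The chloro member and the methoxy member share their outline: one molecule on the left-hand side, a five-membered ring with one nitrogen and two neighbouring ring carbonyl groups, and two molecules on the right-hand side, an open-chain ketene and carbon monoxide. Going round the ring: C3, C4, N6, C8, C7, and C7 closes back onto C3. O2 sits on C7, O9 on C8.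

Bonds gone on the right-hand side: N6-C8 and C8-C7 both break. C8 and O9 stand apart as carbon monoxide, with C8-O9 drawn as a triple bond. C3-C4 drops to a single bond. N6-C4 rises to a double bond. C7-C3 rises to a double bond, and that gives the ketene unit C3, C7, O2.

The one changed group stands on C4: a chlorine atom in the chloro member, a methoxy group in the methoxy member. On the left-hand side C4 is the ring carbon between C3 and N6, two bonds from both C8 and C7. On the right-hand side it is the chain carbon joined to C3 and double-bonded to N6. On each side, then, the group sits directly on an atom whose bonds change.

The four numbers rest on the structures optimised at B3LYP-D3(BJ)/def2-SVP, on which the harmonic frequencies are computed at the same level; one definition serves both members: right-hand side less left-hand side, taken between the separate, relaxed molecules of the two sides; lower means further towards the negative; at 1.0 kcal/mol or less apart, two reaction energies are too close to call; the reaction energies compared come from the single level B3LYP-D3(BJ)/def2-SVP, for the gas phase; zero-point correction means adding, for each molecule, the energy that its harmonic vibrations keep at absolute zero.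

In electronic energy the reaction energy of the chloro member is 32.0 kcal/mol and that of the methoxy member 41.4 kcal/mol: a difference of 9.4 kcal/mol, and the chloro member lies lower.

The chloro member's reaction energy in the zero-point-corrected energy amounts to 27.2 kcal/mol, the methoxy member's to 36.5 kcal/mol; the difference comes to 9.3 kcal/mol, and the lower value belongs to the chloro member.

Run the methoxy member's reaction forwards and the chloro member's backwards, on paper: the energy of that exchange is the methoxy member's reaction energy less the chloro member's.

The shifts from electronic energy to the zero-point-corrected energy are -4.8 kcal/mol (the chloro member) and -4.9 kcal/mol (the methoxy member): the difference goes from +9.4 kcal/mol to +9.3 kcal/mol, a change of 0.1 kcal/mol.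

For this class the count runs over 202 pairs, which draw on 139 reactions: a pair's difference changes by a median of 0.1 kcal/mol, against 4.8 kcal/mol for a reaction energy alone, both as sizes; in eight pairs out of ten the change is 0.2 kcal/mol or less; ranking is possible in electronic energy for 150 pairs: in the zero-point-corrected energy the ranking comes out the same in 149, opposite in none, too close to call in 1; that count includes this pair.

For a pair of the class that was not counted, no correction is applied: the difference in electronic energy is taken over in the zero-point-corrected energy, and eight times out of ten that misses by 0.2 kcal/mol or less; in 149 of the 150 ranked pairs the lower member stays the same; the 0.1 kcal/mol of a difference compares with 4.8 kcal/mol for a reaction energy on its own: at least double; the accuracy of the harmonic treatment is not what these counts test.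

In this pair the difference changes by 0.1 kcal/mol, within the rule's 0.2 kcal/mol; in electronic energy as in the zero-point-corrected energy, the lower reaction energy belongs to the chloro member.

How often such an estimate holds was counted on some computed cases of the class; for further cases it may hold less often.

B3LYP-D3(BJ)/def2-SVP puts the electronic reaction energies too high: on the same geometries ωB97M-V/def2-TZVP gives +24.3 kcal/mol for the chloro member and +30.4 kcal/mol for the methoxy member.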